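`COC[N:7]=[N+:4]=[N-:1].C[C:3](C)=[CH:6][N+](=O)[O-]>>COC[N:7]1[N:4]=[N:1][C@H:6]([N+](=O)[O-])[C:3]1(C)C`

`C=CC[N:7]=[N+:4]=[N-:1].C[C:3](C)=[CH:6][N+](=O)[O-]>>C=CC[N:7]1[N:4]=[N:1][C@H:6]([N+](=O)[O-])[C:3]1(C)C`

Each of the two reactions drawn here, read from left to right, is a 1,3-dipolar cycloaddition of an azide to an alkene.

A single group separates the two structures: the azide of the methoxymethyl member carries a methoxymethyl group on N7, where the azide of the allyl member carries an allyl group. In the methoxymethyl member, a methylene carbon joins N7 to an ether oxygen that bears a methyl group. In the allyl member, a methylene carbon joins N7 to a vinyl group, and that terminal carbon-carbon double bond is drawn unchanged in the product. Each azide is a chain of three nitrogen atoms, N7, N4 and N1, with N1 at the free end. The partner is the same nitroalkene in both reactions: C3 carries two methyl groups, C6 carries one hydrogen and the nitro group, and a double bond joins C3 and C6. In both reactions, N7-C3 and N1-C6 form, and C3-C6 and N7-N4 each drop to a single bond. The varied group therefore sits directly on an atom that gains a bond. Each product is a triazoline, a five-membered ring of three nitrogen atoms and two carbon atoms. In that ring, N4 and N1 are drawn doubly bonded, and C6 is a stereocentre drawn alike in both members.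

The zero of both barriers is the separated molecules; gaps of 1.0 kcal/mol or less are left uncalled; the barriers are told in electronic energy, in the gas phase; no structure is optimised anew for either level: the geometries are those of B3LYP-D3(BJ)/def2-SVP.

The methoxymethyl member comes to a barrier of 22.0 kcal/mol at B3LYP/def2-SVP, the allyl member to one of 21.0 kcal/mol; the gap, 1.0 kcal/mol, is too close to call.

At B3LYP-D3(BJ)/def2-SVP the calculation gives 12.3 kcal/mol for the methoxymethyl member and 10.9 kcal/mol for the allyl member, a gap of 1.4 kcal/mol with the allyl member as the lower.

Set against B3LYP/def2-SVP, B3LYP-D3(BJ)/def2-SVP moves the methoxymethyl member's barrier by -9.7 kcal/mol and the allyl member's by -10.1 kcal/mol; with its sign, as the allyl member's barrier less the methoxymethyl member's, the gap reads -1.0 kcal/mol and then -1.4 kcal/mol: a move of 0.4 kcal/mol.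

For the 490 pairs counted in this class, which 505 reactions make up, a barrier's move has a median size of 7.5 kcal/mol, a gap's move one of 0.6 kcal/mol, and eight of ten gaps move by no more than 1.3 kcal/mol; among the 267 pairs with a called gap at B3LYP/def2-SVP the order is the same at B3LYP-D3(BJ)/def2-SVP for 218, the other way round for 1 and too close to call for 48; this pair is one of those counted.

As for a further pair of this class, carry the gap over from B3LYP/def2-SVP to B3LYP-D3(BJ)/def2-SVP unchanged and allow 1.3 kcal/mol, which covers eight cases of ten; a single barrier is another matter: its median move, 7.5 kcal/mol, is at least twice the gap's, 0.6 kcal/mol; none of these numbers says how accurate either level is.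

Worked on this pair: a move of 0.4 kcal/mol, within the 1.3 kcal/mol that eight of ten keep; the order of the two is too close to call at B3LYP/def2-SVP and called at B3LYP-D3(BJ)/def2-SVP, with the allyl member the lower.

How often such an estimate holds was counted on some computed cases of the class; for further cases it may hold less often.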